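`FC(F)(F)C[C@@:3]1([Cl:9])[N:2]=[N:5]1`

As drawn, the reacting carbon C3 carries a chlorine atom, Cl9, and a methylene group that links it to a trifluoromethyl group, while the nitrogen atoms N2 and N5 bear no further group: `FC(F)(F)C[C@@:3]1([Cl:9])[N:2]=[N:5]1>>FC(F)(F)C[C:3][Cl:9].[N:2]#[N:5]`. As drawn, from left to right, this step is a loss of dinitrogen from a diazirine to a carbene. The left side is one molecule, `FC(F)(F)C[C:3]1([Cl:9])[N:2]=[N:5]1`, whose three-membered ring is made up of C3, N2 and N5, with N2-N5 as the double bond of the ring. The right side holds two molecules. One is the carbene `FC(F)(F)C[C:3][Cl:9]`, in which C3 has two bonds and bears no hydrogen atom; the other is dinitrogen, `[N:2]#[N:5]`, made up of N2 and N5 alone. Two bonds break, C3-N2 and C3-N5, and the ring is gone on the product side. No bond forms between atoms that are unbonded on the reactant side. N2-N5, drawn double in the ring, is drawn triple in the dinitrogen molecule. Energies, geometries and harmonic frequencies alike come from B3LYP-D3(BJ)/def2-SVP, gas phase; for both reaction energies the reactant side's energy is taken off the product side's: a difference between the separate, relaxed molecules of the two sides; the class is one in which one molecule becomes two; free energies are for ideal gases at 298.15 K, each species at 1 atm. The correction of this step is -14.0 kcal/mol: its reaction energy is 15.6 kcal/mol in electronic energy and 1.6 kcal/mol in free energy. -11.1 kcal/mol is the entropy term by itself: splitting one molecule into two trades vibration for translation and rotation; zero-point energy and thermal enthalpy make up the other -2.9 kcal/mol of the correction. Over 8,144 computed steps of every class in which one molecule becomes two (up to 24 non-hydrogen atoms), the middle one of the corrections is -15.1 kcal/mol; four in five stay between -17.1 kcal/mol and -13.3 kcal/mol; so a step of no known class is estimated by its electronic reaction energy less 15.1 kcal/mol, with 2.0 kcal/mol as the margin. That margin comes from the steps counted, most of which lose a small molecule, and does not hold for every class: many steps that split a molecule take off about 18 kcal/mol. Among 107 counted steps of this class the median correction is -14.3 kcal/mol; -14.8 kcal/mol to -12.9 kcal/mol holds four in five; the step told here stands inside that range. The class's rule gives a further step's reaction energy in free energy as its electronic reaction energy less 14.3 kcal/mol, give or take 1.4 kcal/mol, that range's farthest reach from its median; the margins told here describe the correction's spread, not the reaction energy's accuracy. On this step the coarser rule gives 0.5 kcal/mol against 1.6 kcal/mol computed: 1.1 kcal/mol apart, inside the coarser rule's margin of 2.0 kcal/mol. The class's rule yields 15.6 kcal/mol less 14.3 kcal/mol, that is 1.3 kcal/mol, and leaves 0.3 kcal/mol to the computed 1.6 kcal/mol: inside the class's margin of 1.4 kcal/mol; on this step the class's rule is the closer of the two. This step's electronic reaction energy is better taken from ωB97M-V/def2-TZVP, which on the same geometries gives +9.2 kcal/mol. In free energy that makes -4.8 kcal/mol, which is downhill, not uphill.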